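How far does the barrier of this step depend on the level of theory used to compute it?

The bonds to make and break can be read off the drawing, `C[C:8](=[CH2:6])[C:4](F)=[CH2:1].Fc1cc(F)cc([CH:5]=[O:9])c1>>C[C:8]1=[C:4](F)[CH2:1][C@@H:5](c2cc(F)cc(F)c2)[O:9][CH2:6]1`: C1-C5 and C6-O9 form, and no bond breaks outright. Look at the partners. The diene `[CH2:6]=[C:8](C)[C:4](=[CH2:1])F` has its two methylene ends at C1 and C6, a fluorine on C4 and a methyl group on C8. The aldehyde `[O:9]=[CH:5]c1cc(F)cc(F)c1` offers C5, which bears the difluorophenyl ring, and O9. C1-C4, C8-C6 and C5-O9 each drop to a single bond, and C4-C8 rises to a double bond. Atoms O9, C5, C1, C4, C8 and C6 end up in the six-membered ring of `CC1=C(F)C[C@@H](c2cc(F)cc(F)c2)OC1`. The step drawn here, read from left to right, is a hetero-Diels-Alder reaction of a diene with a heterodienophile.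

Now to your question. The saddle point, which is endo and has its reacting atoms in a ring of six atoms, was optimised at B3LYP-D3(BJ)/def2-SVP in the gas phase, and so were the minima on both sides. Every other level we look at is a single point on those geometries. That leaves two questions. What does each level do to the barrier, and in which direction? And what is the barrier itself at each level? One convention comes before any energy: unless something else is named, barriers are counted from the separated molecules and given in electronic energy, in the gas phase, at B3LYP-D3(BJ)/def2-SVP.

We take the shifts in order: the dispersion term, then one method across three basis sets, then the remaining method. Start with the dispersion term: At B3LYP-D3(BJ)/def2-SVP, in electronic energy, the D3(BJ) dispersion term lowers the barrier, counted from the separated molecules, by 9.9 kcal/mol. Now keep the basis set and change the method: going from B3LYP-D3(BJ)/def2-SVP to ωB97X-D/def2-SVP//B3LYP-D3(BJ)/def2-SVP, in electronic energy in the gas phase, raises the barrier, counted from the separated molecules, by 2.6 kcal/mol. Under that method, a second basis set is the next case: going from B3LYP-D3(BJ)/def2-SVP to ωB97X-D/def2-TZVP//B3LYP-D3(BJ)/def2-SVP, in electronic energy in the gas phase, raises the barrier, counted from the separated molecules, by 6.6 kcal/mol. The third basis set comes next: going from B3LYP-D3(BJ)/def2-SVP to ωB97X-D/6-311+G(d,p)//B3LYP-D3(BJ)/def2-SVP, in electronic energy in the gas phase, raises the barrier, counted from the separated molecules, by 4.9 kcal/mol. For the remaining level, going from B3LYP-D3(BJ)/def2-SVP to ωB97M-V/def2-TZVP//B3LYP-D3(BJ)/def2-SVP, in electronic energy in the gas phase, raises the barrier, counted from the separated molecules, by 5.3 kcal/mol.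

With the shifts in hand, we can name the barriers in the same order of levels. The geometry's own level gives a 17.7 kcal/mol barrier at B3LYP-D3(BJ)/def2-SVP in the gas phase, in electronic energy, above the separated molecules. Beside it stands a 27.6 kcal/mol barrier at B3LYP/def2-SVP//B3LYP-D3(BJ)/def2-SVP in the gas phase, in electronic energy, above the separated molecules. The next level has a 20.3 kcal/mol barrier at ωB97X-D/def2-SVP//B3LYP-D3(BJ)/def2-SVP in the gas phase, in electronic energy, above the separated molecules. After that the calculation has a 24.3 kcal/mol barrier at ωB97X-D/def2-TZVP//B3LYP-D3(BJ)/def2-SVP in the gas phase, in electronic energy, above the separated molecules. Then comes a 22.6 kcal/mol barrier at ωB97X-D/6-311+G(d,p)//B3LYP-D3(BJ)/def2-SVP in the gas phase, in electronic energy, above the separated molecules. The series closes with a 23.0 kcal/mol barrier at ωB97M-V/def2-TZVP//B3LYP-D3(BJ)/def2-SVP in the gas phase, in electronic energy, above the separated molecules.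

What does each level give for the reaction as a whole, from the two partners to the six-membered ring? The geometry's own level gives a reaction energy of -24.6 kcal/mol at B3LYP-D3(BJ)/def2-SVP in the gas phase, in electronic energy, between the separate, relaxed molecules of the two sides. Next in the order stands a reaction energy of -18.6 kcal/mol at B3LYP/def2-SVP//B3LYP-D3(BJ)/def2-SVP in the gas phase, in electronic energy, between the separate, relaxed molecules of the two sides. The following two levels give a reaction energy of -30.9 kcal/mol at ωB97X-D/def2-SVP//B3LYP-D3(BJ)/def2-SVP in the gas phase, in electronic energy, between the separate, relaxed molecules of the two sides and a reaction energy of -24.8 kcal/mol at ωB97X-D/def2-TZVP//B3LYP-D3(BJ)/def2-SVP in the gas phase, in electronic energy, between the separate, relaxed molecules of the two sides. The remaining two give a reaction energy of -25.8 kcal/mol at ωB97X-D/6-311+G(d,p)//B3LYP-D3(BJ)/def2-SVP in the gas phase, in electronic energy, between the separate, relaxed molecules of the two sides and a reaction energy of -26.0 kcal/mol at ωB97M-V/def2-TZVP//B3LYP-D3(BJ)/def2-SVP in the gas phase, in electronic energy, between the separate, relaxed molecules of the two sides.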